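`[CH:6]#[N+:8][O-:1].FC(F)(F)Oc1ccc([C:9]#[N:4])cc1`

A hydrogen on C6 and a para-substituted benzene ring on C9 are the groups that sit on the reacting atoms in `[CH:6]#[N+:8][O-:1].FC(F)(F)Oc1ccc([C:9]#[N:4])cc1>>FC(F)(F)Oc1ccc(-[c:9]2[o:1][n:8][cH:6][n:4]2)cc1`. The step drawn here, read from left to right, is a 1,3-dipolar cycloaddition of a nitrile oxide to a cyano group. The nitrile oxide is a chain of three atoms: C6 carries one hydrogen and a triple bond to N8, N8 carries a positive formal charge, and O1, singly bonded to N8, carries a negative formal charge. The second molecule is a benzonitrile. Its cyano group, C9 triple-bonded to N4, stands on a benzene ring, and the position para to it bears a trifluoromethoxy group, whose oxygen links the ring to a carbon with three fluorines. N4 carries no substituent, and the benzene ring is the other neighbour of C9. Two bonds form: C6-N4 joins the carbon end of the nitrile oxide to the nitrogen of the cyano group, and O1-C9 joins the oxygen of the nitrile oxide to the cyano carbon. The product is an oxadiazole, a five-membered ring whose atoms run C9, O1, N8, C6, N4. C6-N8 and N4-C9, each drawn triple in its reactant, are double bonds in a Kekulé drawing of that ring, and the formal charges on N8 and O1 are gone. Nothing was optimised in a solvent model: the gas-phase geometries are kept, and the energy in such a model is computed on them as they are; every barrier here is an electronic energy at B3LYP-D3(BJ)/def2-SVP; as its zero a barrier has the separated molecules. This step has a barrier of 11.8 kcal/mol in the gas phase and one of 16.1 kcal/mol in a conductor-like polarizable continuum model of acetonitrile, and the shift is +4.3 kcal/mol. Among the steps counted for the class, 66 in all, the barrier shifts by a median of +3.7 kcal/mol, in eight of ten steps by +2.7 kcal/mol to +5.1 kcal/mol; this step is one of the counted; it lies within that span. Turning to a further step of this class, the barrier in the conductor-like model of acetonitrile is estimated as the one in the gas phase plus 3.7 kcal/mol; the margin that goes with the estimate is 1.4 kcal/mol (so far does the span reach from its median); that margin is on the change of medium alone. Taking this step as the case, 11.8 kcal/mol plus 3.7 kcal/mol is 15.5 kcal/mol; the calculation in the conductor-like model of acetonitrile gives 16.1 kcal/mol; the two lie 0.6 kcal/mol apart, inside the margin; with nothing added the gap would be 4.3 kcal/mol.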